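Student: How close can somebody get to the barrier and the geometry of the saddle point of this exchange from the drawings alone?

The forecaster could see the two reactants, `C=[CH:7][CH:8]=O` and `N[OH:3]`, the two products, `C=[CH2:7]` and `N[O:3][CH:8]=O`, the list of bonds that change, and the level and medium of the calculation. It saw no energy, no length and no geometry.

Let us read the drawings ourselves. In the reactants C7 is bonded to C8, the carbon of the aldehyde group, and O3 of the second molecule carries H3. In the products C7 carries the former H3, and O3 is bonded to C8. So H3-C7 forms and O3-C8 forms, while O3-H3 breaks and C8-C7 breaks. The four reacting atoms make a ring of four at the transition state.

Now the reasoning of the forecaster. The forecaster pictured all four bonds partly made or partly broken at once in that tight ring, without an intermediate. It reasoned that the orbitals of two cut bonds and two new bonds would have to overlap inside so small a ring, and that this should be costly. The forecaster thought that the substituents would help only a little. It reasoned that the carbonyl group would let C8 accept the incoming oxygen, and that the vinyl carbon C7 could carry some negative charge and take up the hydrogen. The barrier was therefore expected to be of the kind that uncatalysed exchanges of this sort should show. The forecaster judged the two sides to be nearly balanced in energy, since a weak bond from oxygen to hydrogen and a carbon-carbon bond would be traded for a strong bond from carbon to hydrogen and a stabilised carbon-oxygen bond. From that balance it concluded that the transition state should be central. The forecaster expected O3-H3 to be stretched, with the hydrogen roughly equally distant from its two partners, and expected O3-C8 to be still long.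

Then the calculation, beginning with the geometry. The ring at the saddle point has H3-C7 at 1.31 Å and O3-C8 at 1.75 Å and O3-H3 at 1.30 Å and C8-C7 at 1.91 Å at the transition state. To judge how far each bond has changed we need a measure: charges are IAO charges and bond orders are Wiberg bond orders in the IAO basis, at B3LYP-D3(BJ)/def2-SVP on the data set's geometries. On the two forming bonds: H3-C7 has made 46% of its change in bond order at the transition state, and O3-C8 has made 49% of its change in bond order. On the two breaking bonds: O3-H3 has made 61% of its change in bond order, and C8-C7 has made 55% of its change in bond order. Over the whole ring, on average the four forming and breaking bonds stand at 53% of their change in bond order, and the calculation gives a synchronicity of 0.93 at the transition state.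

Now the question of height needs a convention: the level is B3LYP-D3/TZVP in the gas phase and the energies are given in electronic energy, unless something else is named; a barrier is counted from the separate reactants, each as the data set optimised it on its own. The RGD1 data set reports no path followed from this saddle point at a DFT level; it assigned the saddle point to this reaction with a trained classifier; the energies, at B3LYP-D3/TZVP, are the set's own, and the bond orders and charges are ours, at B3LYP-D3(BJ)/def2-SVP on the set's geometries. The calculation gives a barrier in electronic energy at B3LYP-D3/TZVP in the gas phase (above the separate reactants, each as the data set optimised it on its own) that comes to 61.1 kcal/mol. Between the two sides it gives a -4.8 kcal/mol reaction energy in electronic energy at B3LYP-D3/TZVP in the gas phase (between the molecules of the two sides, each as the data set optimised it on its own). At this level the calculation makes the exchange more downhill than the near balance that was forecast. For the way back it gives a reverse barrier of 65.8 kcal/mol in electronic energy at B3LYP-D3/TZVP in the gas phase (above the separate products, each as the data set optimised it on its own).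

That leaves the verdicts, item by item. On the height: the blind forecast of 60.0 kcal/mol for the barrier in electronic energy at B3LYP-D3/TZVP in the gas phase (above the separate reactants, each as the data set optimised it on its own) was 1.1 kcal/mol too low, which counts as a hit. On the look of the saddle point: the blind forecast that the transition state would be central holds: the transition state is central. On the new bond from oxygen to carbon: the blind forecast of 1.85 Å for O3-C8 at the transition state was 0.10 Å too long, which counts as a hit. On the bond from oxygen to hydrogen: the forecast of 1.28 Å for O3-H3 was 0.02 Å too short, which counts as a hit.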